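Start with me at the reactant end of the path, where you have two molecules with every bond as drawn. On one side stands `O=C1CC[N+:1](=[CH2:8])[N-:5]1`, on the other `c1cncc([C:9]#[CH:6])c1`. Take the first one. Its ring has five members. N1 and N5 are neighbours in it; N5 is also bonded to the carbonyl carbon, and two methylene carbons link that carbon to N1. N1 carries the positive charge and a double bond to C8, a methylene carbon outside the ring, while N5 carries the negative charge. Now the second one. C9 is attached to a pyridine ring, and a triple bond joins it to C6, the terminal carbon with its one hydrogen.

Here is the whole step as drawn: `O=C1CC[N+:1](=[CH2:8])[N-:5]1.c1cncc([C:9]#[CH:6])c1>>O=C1CC[N:1]2[CH2:8][CH:6]=[C:9](c3cccnc3)[N:5]12`. What class of step is this? The step drawn here, read from left to right, is a 1,3-dipolar cycloaddition of an azomethine imine to an alkyne.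

Read the right-hand side against the left and you can list the changes. Two bonds form, C8-C6 and N5-C9. C8-N1 drops to a single bond. C6-C9 is triple on the left and double on the right. The pyridine ring stays on C9. The product as drawn has two fused five-membered rings. The formal charges of N1 and N5 are gone on the right.

Two conventions come in here. Unless the sentence names something else, read every energy as electronic energy at B3LYP-D3(BJ)/def2-SVP in the gas phase and every barrier as measured from the complex of the two partners. Also, by bond order is meant the Wiberg bond order in the IAO basis.

Now walk along the path and keep your eye on C8 and C6, then on N5 and C9. 25% into the stretch of the path in which the bonds change, the electronic energy at B3LYP-D3(BJ)/def2-SVP in the gas phase stands at 12.5 kcal/mol above the complex of the two partners; C8-C6 is 2.19 Å long (bond order 0.29), N5-C9 is 2.56 Å long (0.14).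

Where does the transition state lie? The transition state lies at 29% of the stretch of the path in which the bonds change. In the calculation, that saddle point carries a 12.7 kcal/mol barrier at B3LYP-D3(BJ)/def2-SVP in the gas phase, in electronic energy, above the complex of the two partners. Beside it stands a 16.9 kcal/mol barrier at ωB97M-V/def2-TZVP//B3LYP-D3(BJ)/def2-SVP in the gas phase, in electronic energy, above the complex of the two partners.

Is that an early or a late transition state? Early or late is judged here by the bond orders: on average the two forming bonds have come 26% of their way at the transition state (early under 40%, late over 60%), which makes it early; the place on the way, in per cent of the stretch, is a second measure.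

And the two new bonds, do they change together or one after the other? Along the path C8-C6 changes before N5-C9. On the computed path, C8-C6 has made half of its change by 36% of the stretch of the path in which the bonds change, and N5-C9 has made half of its change by 67% of that stretch.

Now go on along the path and look at N5-C9 again, with C8-C6 beside it. 97% into the stretch of the path in which the bonds change, the electronic energy at B3LYP-D3(BJ)/def2-SVP in the gas phase stands at 32.7 kcal/mol below the complex of the two partners; C8-C6 is 1.53 Å long (bond order 1.00), N5-C9 is 1.53 Å long (0.95). The point at 97% of that stretch is not the path's end: its energy stands 17.3 kcal/mol above the minimum at the product end of the path. The calculation gives a reaction energy of -50.0 kcal/mol at B3LYP-D3(BJ)/def2-SVP in the gas phase, in electronic energy, between the minima at the two ends of the path.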